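`C[N-:2][N+:8]#[C:7]C(F)(F)F.CS[C:6]#[C:3]C`

Let us start with the bonds. Two new bonds have to be made: C7-C6 forms, and N2-C3 forms. Nothing is broken outright. Look at the two molecules you bring in: `C[N-:2][N+:8]#[C:7]C(F)(F)F` and `CS[C:6]#[C:3]C`. In the first, N2 carries a methyl group and a formal negative charge, N8 carries the formal positive charge, and C7 bears the trifluoromethyl group. In the second, C6 holds the methylthio group and C3 a methyl group. What else must change as drawn? C7-N8 is a triple bond in the reactant and part of the ring in the product `CS[c:6]1[c:7](C(F)(F)F)[n:8][n:2](C)[c:3]1C`, and the same holds for the triple bond C6-C3. Which atoms take part at the saddle point? C7, N8, N2, C3 and C6, and there the reacting atoms form a ring of five atoms.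

The saddle point and the minima on both sides were optimised at B3LYP-D3(BJ)/def2-SVP; every other level is a single point on those geometries. Now you need an energy, and before that a convention: what follows is electronic energy at B3LYP-D3(BJ)/def2-SVP in the gas phase wherever nothing else is named, with each barrier counted from the separated molecules.

How high is the climb at the geometry's own level? You find a 4.6 kcal/mol barrier in electronic energy above the separated molecules at B3LYP-D3(BJ)/def2-SVP in the gas phase. And what comes back on the product side? The optimised structures yield a reaction energy of -115.9 kcal/mol in electronic energy between the separate, relaxed molecules of the two sides at B3LYP-D3(BJ)/def2-SVP in the gas phase.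

What happens when you leave out the dispersion term and keep everything else? The single points give a 12.3 kcal/mol barrier in electronic energy above the separated molecules at B3LYP/def2-SVP//B3LYP-D3(BJ)/def2-SVP in the gas phase. Beside it stands a reaction energy of -106.8 kcal/mol in electronic energy between the separate, relaxed molecules of the two sides at B3LYP/def2-SVP//B3LYP-D3(BJ)/def2-SVP in the gas phase. How much of the barrier does that term carry? Here at B3LYP-D3(BJ)/def2-SVP, in electronic energy, the D3(BJ) dispersion term lowers the barrier, counted from the separated molecules, by 7.7 kcal/mol.

Now turn to the remaining level. What does it make of the same step? For the barrier the answer is a 9.6 kcal/mol barrier in electronic energy above the separated molecules at ωB97X-D/6-311+G(d,p)//B3LYP-D3(BJ)/def2-SVP in the gas phase. For the product side it is a reaction energy of -118.1 kcal/mol in electronic energy between the separate, relaxed molecules of the two sides at ωB97X-D/6-311+G(d,p)//B3LYP-D3(BJ)/def2-SVP in the gas phase. And the shift against the geometry's own level? In this calculation, going from B3LYP-D3(BJ)/def2-SVP to ωB97X-D/6-311+G(d,p)//B3LYP-D3(BJ)/def2-SVP, in electronic energy in the gas phase, raises the barrier, counted from the separated molecules, by 4.9 kcal/mol.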